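Read the drawing first: `O=c1o[cH:5][cH:1][cH:9][c:8]1F.c1csc([C:6]#[CH:2])c1>>O=C1O[C@H:5]2[CH:1]=[CH:9][C@:8]1(F)[C:6](c1cccs1)=[CH:2]2`. C8 carries the fluorine and sits beside the carbonyl carbon of the ring. C5 carries a hydrogen and is bonded to the ring oxygen. On the alkyne, C6 carries the thienyl ring and C2 is the terminal carbon, with its hydrogen. C8-C6 and C5-C2 are the two bonds that form. C9-C1 rises to a double bond, while C8-C9 and C1-C5 each drop to a single bond and C6-C2 drops from a triple to a double bond.

The step drawn here, read from left to right, is a Diels-Alder reaction of a 2-pyrone with an alkyne.

What could anyone expect from the structures alone? The forecaster reasoned that the ester group built into the ring left the diene electron-poor. It reasoned that the thienyl ring donated into the alkyne. That match of polarity should lower the barrier. The forecaster judged that the alkyne would be a sluggish partner, and that the ring would have to give up its delocalization on the way to the adduct. For the energy of the whole step, two new sigma bonds in place of two pi bonds should pay well. The lost ring delocalization should take a good part of that back.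

Which number, though, is meant by the barrier? A convention has to come first. Barriers are counted from the separated molecules; unless something else is named they are given in electronic energy, in the gas phase, at ωB97M-V/def2-TZVP//B3LYP-D3(BJ)/def2-SVP.

On that convention the calculation finds a barrier of 21.3 kcal/mol in electronic energy above the separated molecules at ωB97M-V/def2-TZVP//B3LYP-D3(BJ)/def2-SVP in the gas phase. The blind forecast of 27.0 kcal/mol for the barrier in electronic energy above the separated molecules at ωB97M-V/def2-TZVP//B3LYP-D3(BJ)/def2-SVP in the gas phase lies 5.7 kcal/mol over the calculated value.

Does that figure survive a change in the kind of energy? The vibrations come in first, with a barrier of 21.8 kcal/mol in electronic energy with zero-point energy above the separated molecules at ωB97M-V/def2-TZVP//B3LYP-D3(BJ)/def2-SVP in the gas phase. Next comes a barrier of 21.5 kcal/mol in enthalpy above the separated molecules at ωB97M-V/def2-TZVP//B3LYP-D3(BJ)/def2-SVP in the gas phase.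

What of free energy, where further choices must be named? The harmonic treatment yields a barrier of 34.7 kcal/mol in free energy (harmonic, 1 atm) above the separated molecules at ωB97M-V/def2-TZVP//B3LYP-D3(BJ)/def2-SVP in the gas phase. The treatment of the low modes yields a barrier of 35.8 kcal/mol in free energy (low modes after Grimme, 1 atm) above the separated molecules at ωB97M-V/def2-TZVP//B3LYP-D3(BJ)/def2-SVP in the gas phase.

And the reference state? The standard state of a dissolved species is the fixed reference concentration at which its free energy is counted, in place of a fixed pressure. Harmonic modes then bring a barrier of 32.8 kcal/mol in free energy (harmonic, 1 M) above the separated molecules at ωB97M-V/def2-TZVP//B3LYP-D3(BJ)/def2-SVP in the gas phase. The Grimme treatment then brings a barrier of 33.9 kcal/mol in free energy (low modes after Grimme, 1 M) above the separated molecules at ωB97M-V/def2-TZVP//B3LYP-D3(BJ)/def2-SVP in the gas phase.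

One question remains open: counted from where? The separated molecules are one zero, and the complex of the two partners is another. From the complex the calculation has a barrier of 27.3 kcal/mol in electronic energy above the complex of the two partners at ωB97M-V/def2-TZVP//B3LYP-D3(BJ)/def2-SVP in the gas phase. The free energy with Grimme's low modes, from that complex, comes to a barrier of 28.4 kcal/mol in free energy (low modes after Grimme, 1 atm) above the complex of the two partners at ωB97M-V/def2-TZVP//B3LYP-D3(BJ)/def2-SVP in the gas phase.

Where does the step lead? The step has a reaction energy of -33.3 kcal/mol in electronic energy between the minima at the two ends of the path at ωB97M-V/def2-TZVP//B3LYP-D3(BJ)/def2-SVP in the gas phase. It also has a reaction energy of -39.8 kcal/mol in electronic energy between the separate, relaxed molecules of the two sides at ωB97M-V/def2-TZVP//B3LYP-D3(BJ)/def2-SVP in the gas phase. The blind forecast of -18.0 kcal/mol for the reaction energy in electronic energy between the separate, relaxed molecules of the two sides at ωB97M-V/def2-TZVP//B3LYP-D3(BJ)/def2-SVP in the gas phase lies 21.8 kcal/mol over the calculated value.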